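Two bonds have to be made in `C1C[N+:9]([O-:7])=[CH:8]C1.C[C:6](C)=[CH:5]CC#N>>C[C:6]1(C)[O:7][N:9]2CCC[C@H:8]2[C@@H:5]1CC#N`: C8-C5 and O7-C6. The step drawn here, read from left to right, is a 1,3-dipolar cycloaddition of a nitrone to an alkene.

The nitrone is `C1C[N+:9]([O-:7])=[CH:8]C1`, a ring of five atoms made up of N9, C8 and three methylene carbons. In this ring N9 carries the formal positive charge and holds a double bond to C8 and a single bond to O7, and O7 carries the formal negative charge. C8 bears one hydrogen. The alkene is `C[C:6](C)=[CH:5]CC#N`, in which the double bond joins C5 and C6. C6 bears two methyl groups, while C5 bears one hydrogen and the cyanomethyl group. Each molecule thus brings two reacting ends: C8 and O7 from the nitrone, C5 and C6 from the alkene. C8 is to bond to C5, and O7 to C6.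

The product is `C[C:6]1(C)[O:7][N:9]2CCC[C@H:8]2[C@@H:5]1CC#N`. There C8-N9 drops to a single bond, and C5-C6 drops to a single bond. The atoms O7, C6, C5, C8 and N9 make up a new ring of five atoms, and this ring shares the C8-N9 bond with the old ring of five atoms, so the product holds two fused rings. C6 still carries both methyl groups, and the cyano group stays as drawn.

What the drawing leaves open is the energy between these structures and the distances between the reacting atoms along the path. Unless something else is named, an energy here is an electronic energy at B3LYP-D3(BJ)/def2-SVP in the gas phase and a barrier is counted from the complex of the two partners. By bond order is meant the Wiberg bond order in the IAO basis, by charge the IAO charge.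

How far apart stand C8 and C5, and O7 and C6, on the climb? The point at 23% of the stretch of the path in which the bonds change has an electronic energy at B3LYP-D3(BJ)/def2-SVP in the gas phase of 13.6 kcal/mol above the complex of the two partners, with 2.48 Å for C8-C5 (bond order 0.13), 2.34 Å for O7-C6 (0.12).

The transition state of this step is exo, and its reacting atoms form a ring of five atoms. Where on the path does it lie? The transition state is reached at 49% of the stretch of the path in which the bonds change. How high is it? The calculation gives a barrier of 19.1 kcal/mol above the complex of the two partners, in electronic energy at B3LYP-D3(BJ)/def2-SVP in the gas phase. Beside it stands a barrier of 21.3 kcal/mol above the complex of the two partners, in electronic energy at ωB97M-V/def2-TZVP//B3LYP-D3(BJ)/def2-SVP in the gas phase. How far have the bond changes come there? Judged by how far the bond changes have come, the transition state is early. The path has a single stage.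

What lengths and bond orders do C8-C5 and O7-C6 reach beyond the saddle point? The point at 96% of the stretch of the path in which the bonds change has an electronic energy at B3LYP-D3(BJ)/def2-SVP in the gas phase of 9.0 kcal/mol below the complex of the two partners, with 1.62 Å for C8-C5 (bond order 0.93), 1.56 Å for O7-C6 (0.85). The path goes on beyond the point at 96% of that stretch: the energy there is still 9.3 kcal/mol above the minimum at the product end of the path. The step has a reaction energy of -18.3 kcal/mol between the minima at the two ends of the path, in electronic energy at B3LYP-D3(BJ)/def2-SVP in the gas phase.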